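`N#C[C:3]1=[C:7](C#N)[C@@H:1]2[CH2:8][CH2:6][C@H:11]1[CH:4]=[C:9]2c1cccnc1`

The bonds at stake are C1-C8 and C11-C6 in the reaction `N#C[C:3]1=[C:7](C#N)[C@@H:1]2[CH2:8][CH2:6][C@H:11]1[CH:4]=[C:9]2c1cccnc1>>N#C[c:3]1[c:7](C#N)[cH:1][c:9](-c2cccnc2)[cH:4][cH:11]1.[CH2:8]=[CH2:6]`: both break, and the drawing joins no atoms that were apart. The reactant is one molecule in which C1 and C11, each bearing one hydrogen, are linked by three carbon chains. One chain runs through C7 and C3, which share a double bond and carry one cyano group each; C7 stands on C1 and C3 on C11. Another runs through C9 and C4, which share a second double bond; C9 stands on C1 and C4 on C11. C4 bears one hydrogen, and C9 carries a pyridine ring, attached by a ring carbon that is separated from the ring nitrogen by one further carbon. The remaining chain consists of the two methylene carbons C8 and C6, joined to each other by a single bond. These two carbons depart as ethene, in which C6-C8 rises to a double bond. The other product holds a new benzene ring. C1 and C11 belong to that ring, each now bearing one hydrogen and two ring neighbours, with the atoms of the two unsaturated chains completing it.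

34 reactions that we have computed ourselves make up a card (a summary in numbers, counted over reactions of one class) of this reaction's class: each is, as drawn, a retro-Diels-Alder loss of an alkene from a bicyclooctadiene to an arene; these reactions all start from a bicyclooctadiene with cyano groups on both carbons of one double bond and a group on the other double bond. A barrier counts from the minimum at the reactant end of the path; all energies are electronic, at ωB97M-V/def2-TZVP//B3LYP-D3(BJ)/def2-SVP in the gas phase. The card's median barrier is 36.8 kcal/mol, and eight of ten of its barriers lie between 36.2 kcal/mol and 37.2 kcal/mol. As an estimate for a member left out, the median of the others has a mean absolute error of 0.4 kcal/mol; for 100% of the members it lies within two kcal/mol. Made without this reaction, the estimate is 36.9 kcal/mol. The calculation on this reaction itself puts the barrier at 36.7 kcal/mol. This barrier lies inside the span in which eight of ten of the card's barriers lie. At 0.2 kcal/mol too high, the estimate's miss is smaller than the card's mean error of 0.4 kcal/mol. For the two breaking bonds the card keeps two counts: one of the shorter and one of the longer in each reaction; at the saddle point, the card has the shorter breaking bond (C1-C8 here) between 2.08 Å and 2.11 Å in eight of ten reactions and estimates 2.10 Å; calculated: 2.10 Å; the card has the longer breaking bond (C11-C6 here) between 2.12 Å and 2.16 Å in eight of ten reactions and estimates 2.13 Å; calculated: 2.13 Å.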